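Student: How do I find the barrier of this fragmentation, and which breaking bond has changed further at the saddle point?

Here is the problem as it is set. The reaction is `C#[C:9][CH:4](C)[O:7][C:5](N)=O>>C[CH:4]=[O:7].C#[C:9][C:5](N)=O`. Wanted are the barrier above the reactant and a statement on C5-O7 against C4-C9 at the transition state. The energies are electronic energies at B3LYP-D3/TZVP in the gas phase, each side as the set optimised it, each molecule on its own: the energies and the saddle point come from the RGD1 data set, which assigned the saddle point to this reaction with a trained classifier and reports no path followed from it at a DFT level. Ours are the bond orders (Wiberg, IAO basis) and the IAO charges, at B3LYP-D3(BJ)/def2-SVP on the set's geometries.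

Read the structures to begin with. In the reactant, C4 carries a methyl group, the alkynyl carbon C9 and the oxygen O7, and O7 is bonded to the carbamate carbon C5. In the products, C9 sits on C5, and C4 and O7 belong to the aldehyde. So C5-C9 forms, C4-C9 breaks, C5-O7 breaks, and C4-O7 rises to a double bond. The reacting atoms C4, O7, C5 and C9 form a ring of four atoms at the transition state.

What would one guess from that alone? The forecaster reasoned that a four-centre shift is intrinsically costly. It thought that the alkynyl group and the methyl group on C4 would ease the cost, and that the amino group on C5 would partly offset this. The forecaster judged C5 to be the poorer partner for C9, so it expected the forming bond to be somewhat longer than the stretched breaking one.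

Now the energies. For this ring the calculation gives a barrier above the reactant that comes to 84.3 kcal/mol. On that height, the blind forecast of 56.0 kcal/mol for the barrier came out 28.3 kcal/mol too low. The two sides differ by a 19.4 kcal/mol reaction energy. For the way back there is a reverse barrier above the separate products that comes to 64.9 kcal/mol.

Next the geometry. The optimised saddle point has C5-C9 at 1.81 Å and C4-C9 at 1.69 Å and C5-O7 at 1.95 Å at the transition state. The forecast of 2.15 Å for C5-C9 came out 0.34 Å too long. For the breaking carbon-carbon bond, the forecast of 2.05 Å for C4-C9 came out 0.36 Å too long.

What remains is the comparison of the two breaking bonds. In shares of change, C5-O7 has made 67% of its change in bond order, and C4-C9 has made 35% of its change in bond order.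

Answer: a barrier of 84.3 kcal/mol above the reactant at B3LYP-D3/TZVP; C5-O7 further along than C4-C9 at the transition state.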